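`C[CH2:6][OH:8].CC[N:1]=[C:3](C)C`

C6 carries a methyl group, the hydroxyl oxygen O8, H6 and one further hydrogen, and O8 carries H8. Across from it, N1 carries an ethyl group and stands double-bonded to C3, and C3 carries two methyl groups. We write both sides on the board: `C[CH2:6][OH:8].CC[N:1]=[C:3](C)C>>C[CH:6]=[O:8].CC[NH:1][CH:3](C)C`.

The step drawn here, read from left to right, is an uncatalysed transfer of two hydrogens from an alcohol to an imine.

Reading the labels across the arrow, H6 moves from C6 to C3 and H8 moves from O8 to N1. H6-C3 and H8-N1 form, while H6-C6 and O8-H8 break. C6-O8 rises to a double bond and C3-N1 drops to a single bond.

Before any number goes up, we rehearse what a forecaster expected from the drawing alone. The forecaster reasoned that N1 was a respectable base and that H8 was the most acidic hydrogen of the alcohol. It reasoned that O8-H8 should therefore break before H8-N1 would form. H6 would then leave C6 as a hydride for C3, so the forecaster pictured a path in two stages. The forecaster judged the overall change to be close to thermoneutral, so the transition state should sit in the middle of the path. The forecaster argued that no metal or acid would organise the ring, and it guessed the height of the barrier from that.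

Now the calculation. Two conventions go in the corner of the board. Unless something else is named, an energy here is an electronic energy at B3LYP-D3(BJ)/def2-SVP in the gas phase and a barrier is counted from the complex of the two partners. Bond orders are Wiberg bond orders in the IAO basis and charges are IAO charges.

Where does the transition state lie? The transition state comes at 41% of the stretch of the path in which the bonds change. We keep our eyes on H6 and H8 there: the point at 41% of the stretch of the path in which the bonds change has an electronic energy at B3LYP-D3(BJ)/def2-SVP in the gas phase of 31.8 kcal/mol above the complex of the two partners, with 1.55 Å for H6-C3 (bond order 0.30), 1.11 Å for H8-N1 (0.66), 1.27 Å for H6-C6 (0.61), 1.45 Å for O8-H8 (0.23).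

The height of this saddle point comes next, and the calculation gives a barrier of 37.5 kcal/mol in electronic energy above the complex of the two partners at ωB97M-V/def2-TZVP//B3LYP-D3(BJ)/def2-SVP in the gas phase. Beside it we write a barrier of 31.8 kcal/mol in electronic energy above the complex of the two partners at B3LYP-D3(BJ)/def2-SVP in the gas phase. The blind forecast of 38.0 kcal/mol for the barrier in electronic energy above the complex of the two partners at B3LYP-D3(BJ)/def2-SVP in the gas phase proved 6.2 kcal/mol too high.

As for the place of the saddle point, the blind forecast that the transition state would be central holds: at the transition state the four forming and breaking bonds stand, on average, at 52% of their change in bond order; under 40% counts as early and over 60% as late, so it is central; the per cent of the stretch measures something else, the place on the way. Around H6, at the transition state, H6-C6 and H6-C3 are about equally far along. Around H8, O8-H8 and H8-N1 are about equally far along at the transition state.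

Do the bonds change together or one after the other? Along the path H6-C6 lags behind O8-H8. O8-H8 reaches half of its change at 31% of the stretch of the path in which the bonds change, and H6-C6 reaches half of its change at 48% of that stretch. The blind forecast that O8-H8 would change before H8-N1 along the path stays open: the calculation does not settle it. For the shape of the path, the forecast that the path would run in two stages does not hold: the path has a single stage.

The bonds to read next are H6-C6 and O8-H8: the point at 94% of the stretch of the path in which the bonds change has an electronic energy at B3LYP-D3(BJ)/def2-SVP in the gas phase of 12.5 kcal/mol above the complex of the two partners, with 1.12 Å for H6-C3 (bond order 0.83), 1.02 Å for H8-N1 (0.87), 1.82 Å for H6-C6 (0.08), 1.92 Å for O8-H8 (0.04). At 94% of that stretch the path is not yet at its end: the energy there lies 9.7 kcal/mol above the minimum at the product end of the path. The step has a reaction energy of 2.8 kcal/mol in electronic energy between the minima at the two ends of the path at B3LYP-D3(BJ)/def2-SVP in the gas phase.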